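Which bonds have to be made and broken, named by their atom labels, to get from one side to the other of `CCC[N:7]=[C:5]=NC.[O:6]=[CH:8][OH:2]>>CCC[NH:7]/[C:5](=N/C)[O:6][CH:8]=[O:2]`?

As drawn, from left to right, this step is an addition of a carboxylic acid to a carbodiimide over a ring of six, giving the O-acylisourea.

Which bonds are new and which are gone? Two bonds are new on the product side: N7-H2, which carries the acid's hydrogen to the nitrogen, and C5-O6, which joins the two molecules. One bond is gone: O2-H2.

What becomes of the double bonds at these atoms? N7-C5 drops to a single bond. In the acid, O6-C8 drops to a single bond and C8-O2 rises to a double bond.

What stands on each side? On the left there are two molecules: a carbodiimide with C5 as its central carbon, and formic acid, with O6 as its carbonyl oxygen and O2 as its hydroxyl oxygen. On the right there is one molecule, in which O6 links C5 to a formyl group whose carbonyl oxygen is O2.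

What sits at the reacting atoms? N7 carries a propyl group. The unlabelled nitrogen on C5 carries a methyl group. C8 carries a hydrogen and no carbon group.

The class is one in which two molecules become one; a reaction energy here is the product side's energy less the reactant side's, taken between the separate, relaxed molecules of the two sides; geometries, harmonic frequencies and energies are all computed at B3LYP-D3(BJ)/def2-SVP in the gas phase; free energies are for ideal gases at 298.15 K, each species at 1 atm; the entropy term of a correction is minus that temperature times the change of entropy, so a loss of entropy gives it a plus sign.

In electronic energy the reaction energy is -20.3 kcal/mol, in free energy -4.7 kcal/mol: this step's correction comes to +15.6 kcal/mol.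

+13.5 kcal/mol is the entropy term by itself: two freely moving molecules have become one, which trades translation and rotation for vibration; beside the entropy term stands +2.1 kcal/mol of zero-point energy and thermal enthalpy.

Over all 30,148 computed steps in which two molecules become one, whatever their class, none larger than 28 non-hydrogen atoms, +18.1 kcal/mol is the median correction, and from +16.0 kcal/mol to +19.8 kcal/mol lie four in five; for a similar step of a class not counted here the rule by the count of molecules says: add 18.1 kcal/mol to its electronic reaction energy; margin 2.1 kcal/mol. The margin is too narrow for some kinds of joining, though, whose correction is only about 15 kcal/mol.

+15.3 kcal/mol is the median correction of 71 counted steps of this one class; four in five of them lie from +14.6 kcal/mol to +16.4 kcal/mol; the step told here stands inside that range.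

To estimate the reaction energy in free energy of a further step of this class, add 15.3 kcal/mol to its electronic reaction energy and allow a margin of 1.1 kcal/mol, that range's farthest reach from its median, which covers at least four in five of the counted steps; neither margin says how accurate a reaction energy is at this level: each measures the spread of the correction.

For this step the count of molecules alone leads to -2.2 kcal/mol, the calculation to -4.7 kcal/mol: a gap of 2.5 kcal/mol, outside the count's margin of 2.1 kcal/mol.

With the class known, -20.3 kcal/mol plus 15.3 kcal/mol comes to -5.0 kcal/mol, which leaves 0.3 kcal/mol to the computed -4.7 kcal/mol, inside the class's margin of 1.1 kcal/mol; of the two the class's rule lands nearer.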